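What happens to the atoms in this step, and what barrier does it have in two kinds of calculation?

Let us start with the drawing and the groups that sit on the reacting atoms: `C/[N:4]=[C:2](\C)[O:6][C:8](=O)c1ccc([N+](=O)[O-])cc1>>C[N:4]([C:2](C)=[O:6])[C:8](=O)c1ccc([N+](=O)[O-])cc1`. As drawn, from left to right, this step is a Mumm rearrangement.

Take the reactant from left to right. N4 carries a methyl group and has a double bond to C2, and it bears no hydrogen. C2 carries a second methyl group and a single bond to O6, which gives it three neighbours: N4, O6 and that methyl carbon. O6 bridges C2 and C8. C8 is a carbonyl carbon: it has its own doubly bonded oxygen, separate from O6, and it is attached to a benzene ring with a nitro group in the para position. The four reacting atoms therefore form a chain, N4, C2, O6, C8, and the two ends of that chain, N4 and C8, share no bond in the reactant. The ring, its nitro group and the two methyl groups stay attached as they are, and reactant and product are isomers.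

Now read across the arrow. N4-C8 forms, as a new bond, and O6-C8 breaks. C2-O6 rises to a double bond, and C2-N4 drops to a single bond. The product is an imide: N4 now bears three single bonds, to its methyl group, to C2 and to C8, and O6 is now a carbonyl oxygen on C2 alone.

Both barriers are electronic energies in the gas phase, counted from the reactant at its lowest located minimum, on geometries from B3LYP-D3(BJ)/def2-SVP. Between B3LYP/def2-SVP and B3LYP-D3(BJ)/def2-SVP this step's barrier moves by -1.1 kcal/mol: from 21.4 kcal/mol to 20.3 kcal/mol. Over 52 steps of the class, computed alike, that change has a median of -0.9 kcal/mol; its middle eight tenths run from -1.8 kcal/mol to +0.3 kcal/mol: this step lies inside that span. For a next step of this class computed alike: add the class's median to the barrier at B3LYP/def2-SVP and allow for 1.2 kcal/mol: in eight of ten or more of these steps the sum lay that near the barrier at B3LYP-D3(BJ)/def2-SVP. On this step itself 21.4 kcal/mol with the median added gives 20.5 kcal/mol, 0.2 kcal/mol from the 20.3 kcal/mol at B3LYP-D3(BJ)/def2-SVP: within that allowance; taken as it is, the barrier at B3LYP/def2-SVP misses that at B3LYP-D3(BJ)/def2-SVP by 1.1 kcal/mol; this step is itself among the 52 steps counted.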